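In `CCC[C:3]([N-:5][N+:2]#[C:7]C)=[O:9]>>CCC[c:3]1[n:5][n:2][c:7](C)[o:9]1`, the bond to be made is C7-O9, and none is broken outright: N5-C3, C7-N2 and C3-O9 each change in order. The step drawn here, read from left to right, is a ring closure of an N-acyl nitrile imine to a 1,3,4-oxadiazole. The reactant `C[C:7]#[N+:2][N-:5][C:3](=[O:9])CCC` is an open chain with no ring. Its carbonyl carbon C3 carries a propyl group and a double bond to O9, and its remaining bond goes to N5. N5 bears the formal negative charge and is singly bonded to N2, which bears the formal positive charge. N2 is triply bonded to C7, and C7 carries a methyl group as its one other substituent. The heavy atoms O9, C3, N5, N2 and C7 make up an unbranched run of five, with O9 and C7 at its two ends. A bond between these two ends closes the run on itself, so C7-O9 is the bond that makes the ring. In the same step, C3-O9 drops to a single bond, N5-C3 rises to a double bond, and the triple bond C7-N2 becomes a double bond. The two nitrogen atoms stay joined by their single bond throughout. The product `CCC[c:3]1[n:5][n:2][c:7](C)[o:9]1` is a neutral five-membered ring with no formal charges, in which O9 is bonded to both C3 and C7, while the propyl group stays on C3 and the methyl group on C7. Electronic energies in the gas phase, barriers from the reactant at its lowest located minimum; both levels on geometries from B3LYP-D3(BJ)/def2-SVP. 7.2 kcal/mol at B3LYP-D3(BJ)/def2-SVP, 4.9 kcal/mol at ωB97M-V/def2-TZVP: this step's barrier moves by -2.3 kcal/mol between the two. The class's own record, 97 steps computed alike: a median move of -1.6 kcal/mol, eight of ten from -2.3 kcal/mol to -1.4 kcal/mol: this step lies at the lower edge of that span. Add the class's median to a barrier at B3LYP-D3(BJ)/def2-SVP: in eight of ten or more of these steps the sum lay within 0.7 kcal/mol of the barrier at ωB97M-V/def2-TZVP; on a next step of the class allow for as much. This step's own sum, 5.6 kcal/mol, misses its barrier at ωB97M-V/def2-TZVP by 0.7 kcal/mol: within the allowance; taken as it is, the barrier at B3LYP-D3(BJ)/def2-SVP misses that at ωB97M-V/def2-TZVP by 2.3 kcal/mol; this step is itself among the 97 steps counted.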